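`CCC[C:5]#[N+:8][N-:6]C.[CH2:4]=[O:7]`

The ring to watch holds five atoms at the saddle point: C5, N8, N6, C4 and O7, as labelled in `CCC[C:5]#[N+:8][N-:6]C.[CH2:4]=[O:7]>>CCC[C:5]1=[N:8][N:6](C)[CH2:4][O:7]1`. The step drawn here, read from left to right, is a 1,3-dipolar cycloaddition of a nitrile imine to a carbonyl group.

What can be read from the drawing alone? On the left, C5 carries the propyl chain and is drawn with a triple bond to N8, which bears the positive formal charge. N6 bears the negative formal charge and the methyl group. C4 is the carbon of the carbonyl group, drawn with a double bond to O7. On the right, C5-O7 and N6-C4 are the two new bonds, and they close the ring. C5-N8 is drawn double there, and O7-C4 is drawn single.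

Before any barrier is trusted, one thing has to be known: where the structures come from. The saddle point and the minima on both sides were optimised at B3LYP-D3(BJ)/def2-SVP, and every other level here is a single point on those geometries. The setting, unless another is named: electronic energy, B3LYP-D3(BJ)/def2-SVP, the gas phase, with a barrier measured from the complex of the two partners.

How high is the barrier at the level of the geometry? The calculation has a 3.9 kcal/mol barrier at B3LYP-D3(BJ)/def2-SVP in the gas phase, in electronic energy, above the complex of the two partners. What do the two single points say of the same saddle point? The first brings a 5.2 kcal/mol barrier at B3LYP/def2-SVP//B3LYP-D3(BJ)/def2-SVP in the gas phase, in electronic energy, above the complex of the two partners. The second brings a 2.7 kcal/mol barrier at PBE0-D3(BJ)/def2-TZVP//B3LYP-D3(BJ)/def2-SVP in the gas phase, in electronic energy, above the complex of the two partners.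

And what separates the two ends of the path, the separate ring product on one side and its partners on the other? At the level of the geometry, the answer is a reaction energy of -50.2 kcal/mol at B3LYP-D3(BJ)/def2-SVP in the gas phase, in electronic energy, between the minima at the two ends of the path. The first single point brings a reaction energy of -49.3 kcal/mol at B3LYP/def2-SVP//B3LYP-D3(BJ)/def2-SVP in the gas phase, in electronic energy, between the minima at the two ends of the path. The second brings a reaction energy of -57.5 kcal/mol at PBE0-D3(BJ)/def2-TZVP//B3LYP-D3(BJ)/def2-SVP in the gas phase, in electronic energy, between the minima at the two ends of the path.

Which way does each barrier lie from the reference, and by how much? Take the single points in the same order. With B3LYP-D3(BJ)/def2-SVP as the reference, B3LYP/def2-SVP//B3LYP-D3(BJ)/def2-SVP gives a barrier, counted from the complex of the two partners, that is 1.3 kcal/mol higher, in electronic energy in the gas phase. For the second single point, with B3LYP-D3(BJ)/def2-SVP as the reference, PBE0-D3(BJ)/def2-TZVP//B3LYP-D3(BJ)/def2-SVP gives a barrier, counted from the complex of the two partners, that is 1.2 kcal/mol lower, in electronic energy in the gas phase.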